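`COC(=O)[C:7]#[N+:6][N-:3]C.C1COC(C[C:5]#[CH:9])O1`

The ring to watch has five atoms, C7, N6, N3, C5 and C9, and it is the ring of the product in this reaction: `COC(=O)[C:7]#[N+:6][N-:3]C.C1COC(C[C:5]#[CH:9])O1>>COC(=O)[c:7]1[n:6][n:3](C)[c:5](CC2OCCO2)[cH:9]1`. As drawn, from left to right, this step is a 1,3-dipolar cycloaddition of a nitrile imine to an alkyne. The left-hand molecule, `C[N-:3][N+:6]#[C:7]C(=O)OC`, is the nitrile imine, an open chain of three atoms, C7, N6 and N3. As drawn, C7 is joined to N6 by a triple bond, N6 bears the positive charge and N3 the negative one. C7 carries a methyl ester group and N3 carries a methyl group. The other molecule, `[CH:9]#[C:5]CC1OCCO1`, is a terminal alkyne with its triple bond between C5 and C9. C9 carries a hydrogen, and C5 carries a methylene group that leads to a dioxolane ring, an acetal with two oxygens in a five-membered ring. On the right stands a single molecule, `COC(=O)[c:7]1[cH:9][c:5](CC2OCCO2)[n:3](C)[n:6]1`, a pyrazole. Two bonds form: C7-C9 joins the ester-bearing carbon to the hydrogen-bearing end of the alkyne, and N3-C5 joins the methylated nitrogen to the alkyne carbon with the side chain. No bond between two atoms is gone on the product side. In a drawing of the pyrazole with alternating bonds, C7-N6 and C9-C5 are double, where the left side has them triple. The formal charges on N6 and N3 are absent from the product. Both reaction energies are differences between the separate, relaxed molecules of the two sides, product side less reactant side; geometries, harmonic frequencies and energies are all computed at B3LYP-D3(BJ)/def2-SVP in the gas phase; in this class two molecules become one. In electronic energy the reaction energy is -117.5 kcal/mol, with zero-point energy -111.4 kcal/mol: this step's correction comes to +6.1 kcal/mol. The correction is a change in zero-point energy, the energy that every vibration keeps even at absolute zero: two molecules end as one, so free motion has turned into further vibrations, and the product side holds more zero-point energy. Class aside, over 22,029 computed steps in which two molecules become one, none larger than 28 non-hydrogen atoms, the median of the corrections is +4.5 kcal/mol and four in five fall between +3.4 kcal/mol and +5.6 kcal/mol; for a similar step of a class not counted here: add 4.5 kcal/mol to its electronic reaction energy; margin 1.1 kcal/mol. That count is mostly of cycloadditions, though, and a whole class of any kind can lie outside its margin. Set apart as this class, 384 counted steps show a median correction of +5.8 kcal/mol, with +5.3 kcal/mol to +7.0 kcal/mol for four in five; the step told here stands inside that range. To estimate the reaction energy with zero-point energy of a further step of this class, add 5.8 kcal/mol to its electronic reaction energy and allow 1.2 kcal/mol (how far that range reaches from its median); such a margin covers the correction alone and says nothing of how accurate either reaction energy is. Here the rule by the count of molecules yields -113.0 kcal/mol and the calculation -111.4 kcal/mol: a gap of 1.6 kcal/mol, outside that rule's margin of 1.1 kcal/mol. The class's rule, worked likewise: -117.5 kcal/mol plus 5.8 kcal/mol gives -111.7 kcal/mol, 0.3 kcal/mol from the computed -111.4 kcal/mol, inside the class's margin of 1.2 kcal/mol; here the class's rule comes nearer.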